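Let's begin with the drawing, labelled on the reacting atoms: `C[C:4]1=[CH:8][CH2:10][CH:3]=[C:11](c2ccoc2)[CH2:9]1>>C[c:4]1[cH:8][cH:10][cH:3][c:11](-c2ccoc2)[cH:9]1.[H][H]`. Take the six-membered ring on the left and find its two methylene carbons, C10 and C9. Count round the ring from one to the other and you pass two atoms in either direction. What sits next to them? C9 has C4 on one side, and C4 carries a methyl group; on its other side stands C11, which carries a furan ring. C10 has C8 and C3 as neighbours, and each of those bears a single hydrogen and no substituent. Neither the methyl group nor the furan ring stands on C10 or C9 itself.

What has to happen? Each methylene carbon gives up one hydrogen: C10-H10 breaks, C9-H9 breaks, and H10-H9 forms. So two bonds break and one forms, and on the right the same ring still carries both of its groups, with dihydrogen as a separate molecule beside it. The step drawn here, read from left to right, is a loss of dihydrogen from a cyclohexa-1,4-diene to an arene.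

The saddle point and the minima on both sides were optimised at B3LYP-D3(BJ)/def2-SVP, and every other level here is a single point on those geometries. That leaves you two open questions. How high is the barrier for this step, and how far does the number differ from level to level? Before any number, the convention: unless something else is named, an energy here is an electronic energy at B3LYP-D3(BJ)/def2-SVP in the gas phase, and a barrier is counted from the reactant at its lowest located minimum.

Take the shifts, level by level. Begin with the level that brings a new functional and a new basis set: from B3LYP-D3(BJ)/def2-SVP to M06-2X/def2-TZVP//B3LYP-D3(BJ)/def2-SVP the barrier, counted from the reactant at its lowest located minimum, rises by 4.8 kcal/mol; both barriers are in electronic energy in the gas phase. Now stay with that basis set and turn to the next name on your list: from B3LYP-D3(BJ)/def2-SVP to ωB97M-V/def2-TZVP//B3LYP-D3(BJ)/def2-SVP the barrier, counted from the reactant at its lowest located minimum, rises by 3.7 kcal/mol; both barriers are in electronic energy in the gas phase. The last level keeps the basis set of the geometry's own level: from B3LYP-D3(BJ)/def2-SVP to ωB97X-D/def2-SVP//B3LYP-D3(BJ)/def2-SVP the barrier, counted from the reactant at its lowest located minimum, rises by 4.8 kcal/mol; both barriers are in electronic energy in the gas phase.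

And the barriers themselves, in the same order? Starting from the geometry's own level, on the geometries optimised at B3LYP-D3(BJ)/def2-SVP, the saddle point's and those of the minima on both sides, the barrier in electronic energy above the reactant at its lowest located minimum in the gas phase comes to 47.5 kcal/mol at B3LYP-D3(BJ)/def2-SVP, 52.3 kcal/mol at M06-2X/def2-TZVP, 51.2 kcal/mol at ωB97M-V/def2-TZVP and 52.3 kcal/mol at ωB97X-D/def2-SVP.

What about the two ends of the step, the diene on one side and the arene with dihydrogen on the other? At the geometry's own level, the calculation returns a reaction energy in electronic energy between the separate, relaxed molecules of the two sides at B3LYP-D3(BJ)/def2-SVP in the gas phase that comes to 1.1 kcal/mol. Next on your list comes a reaction energy in electronic energy between the separate, relaxed molecules of the two sides at M06-2X/def2-TZVP//B3LYP-D3(BJ)/def2-SVP in the gas phase that comes to 2.5 kcal/mol. After that you have a reaction energy in electronic energy between the separate, relaxed molecules of the two sides at ωB97M-V/def2-TZVP//B3LYP-D3(BJ)/def2-SVP in the gas phase that comes to 3.6 kcal/mol. The list closes with a reaction energy in electronic energy between the separate, relaxed molecules of the two sides at ωB97X-D/def2-SVP//B3LYP-D3(BJ)/def2-SVP in the gas phase that comes to 5.5 kcal/mol.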